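Only the structures were open to the forecaster: the drawn reaction, the bonds that change, the level and the medium, with no number of the calculation in view. The reaction as drawn is `[cH:9]1[cH:2][cH:6][n:3][n:7][cH:11]1.CS/[CH:10]=[CH:5]/C>>CS[C@@H:10]1[C@@H:11]2[CH:9]=[CH:2][C@@H:6]([N:3]=[N:7]2)[C@H:5]1C`. The step drawn here, read from left to right, is a Diels-Alder reaction of an azine with an alkene. Of the two molecules, partner A is `[cH:9]1[cH:2][cH:6][n:3][n:7][cH:11]1`, which bears C2, N3, C6, N7, C9 and C11, and partner B is `C/[CH:5]=[CH:10]/SC`, which bears C5 and C10. In partner A, N3 and N7 are neighbours, and C6 and C11 are the carbons bonded to them. In partner B, C5 bears the methyl group and C10 the methylthio group. The bonds that must form are C6-C5 and C11-C10. In the product, N3 and N7 are joined by a double bond that bridges C6 and C11, C9 and C2 are joined by another double bond, and the C5-C10 double bond has become a single bond.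

The forecaster reasoned that partner A would act as an electron-poor diene through C6 and C11. It thought that giving up the delocalised electron system of the ring should push the barrier up. It also reasoned that the low-lying empty orbitals of partner A would pair well with the electron-rich alkene, and that this pairing should pull the barrier down. The forecaster judged that the barrier would come from the balance of these two effects. The forecaster mistakenly reasoned that the strong donor on C10 would make it the nucleophilic end of partner B, when that end is in fact the far carbon, C5. The forecaster assumed that the two diene ends would be alike, so the dienophile should set the asymmetry. Following its mistake about the donor, it expected C10 to carry the larger orbital coefficient, which in the HOMO belongs to C5, and it reasoned that C11-C10 should be the more advanced bond. The bond C6-C5 was expected to lag at a greater length. The forecaster concluded that the transition state should be central.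

Now the calculation. What follows is enthalpy at ωB97M-V/def2-TZVP on geometries from B3LYP-D3(BJ)/def2-SVP in the gas phase, with each barrier counted from the complex of the two partners, wherever nothing else is named. For the frontier orbitals of the two partners, the gap from the HOMO of partner B to the LUMO of partner A at B3LYP-D3(BJ)/def2-SVP, 4.0 eV, is smaller than the gap from the HOMO of partner A to the LUMO of partner B at B3LYP-D3(BJ)/def2-SVP, 6.8 eV. The climb from the complex is a barrier that comes to 34.0 kcal/mol above the complex of the two partners, in enthalpy at ωB97M-V/def2-TZVP//B3LYP-D3(BJ)/def2-SVP in the gas phase. The blind forecast of 24.0 kcal/mol for the barrier in enthalpy above the complex of the two partners at ωB97M-V/def2-TZVP//B3LYP-D3(BJ)/def2-SVP in the gas phase proved 10.0 kcal/mol too low. The step closes with a reaction energy of -3.2 kcal/mol between the minima at the two ends of the path, in enthalpy at ωB97M-V/def2-TZVP//B3LYP-D3(BJ)/def2-SVP in the gas phase. Along the path the bonds change in one stage, and the saddle point on that path carries a single imaginary frequency of 538i cm-1.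

The geometry of this saddle point comes next. The optimised structure has a C6-C5 distance of 2.05 Å at the transition state. The forecast of 2.35 Å for C6-C5 proved 0.30 Å too long. The other forming bond stands at a C11-C10 distance of 2.15 Å. The forecast of 2.15 Å for C11-C10 proved exactly right, which counts as a hit. The product end of the path has a C6-C5 distance of 1.57 Å at the product end of the path and a C11-C10 distance of 1.56 Å.

Bond orders and charges then describe the electrons at the saddle point. By bond order is meant the Wiberg bond order in the IAO basis, by charge the IAO charge, at B3LYP-D3(BJ)/def2-SVP. Partner B has given up 0.11 e of charge at the transition state. The two forming bonds carry a C6-C5 bond order of 0.48 at the transition state and a C11-C10 bond order of 0.41. The guess that C11-C10 would be the more advanced bond did not hold: C6-C5 is shorter and has the higher bond order. Inside the ring of partner A stand an N3-N7 bond order of 1.65 and a C9-C2 bond order of 1.65, and the links to the nitrogen pair show a C6-N3 bond order of 1.18 and an N7-C11 bond order of 1.23. The alkene of partner B has a C5-C10 bond order of 1.37. The remaining question is where the saddle point lies along the path. The two forming bonds have made 47% of their change in bond order on average, with a synchronicity of 0.92 at the transition state. The blind forecast that the transition state would be central holds: the saddle point is central.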